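Which bonds change in the step `[CH3:4][OH:8].C[C:2](c1ccoc1)=[O:9]>>[CH2:4]=[O:8].C[C@@H:2](c1ccoc1)[OH:9]`, and what does the calculation give for its barrier?

H4-C2 and H8-O9 have to be made, and H4-C4 and O8-H8 have to be broken. As drawn, from left to right, this step is an uncatalysed transfer of two hydrogens from an alcohol to a carbonyl group.

The alcohol is methanol, `[CH3:4][OH:8]`. Its carbon C4 carries H4, two further hydrogens without labels and the oxygen O8, and O8 carries H8. The carbonyl partner is a ketone, `C[C:2](=[O:9])c1ccoc1`. Its carbonyl carbon C2 is double-bonded to O9 and carries a methyl group and a furan ring, a five-membered ring with one oxygen atom. The ring is attached through a carbon one atom removed from the ring oxygen. In the ketone, neither C2 nor O9 bears a hydrogen. Each hydrogen changes partner: H4 leaves C4 for C2, and H8 leaves O8 for O9. The two hydrogens start on neighbouring atoms, C4 and O8, and end on neighbouring atoms, C2 and O9. The C4-O8 bond rises to a double bond, and the C2-O9 bond drops to a single bond.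

The products are formaldehyde, `[CH2:4]=[O:8]`, in which C4 bears its two unnamed hydrogens and a double bond to O8, and the secondary alcohol `C[C@H:2]([OH:9])c1ccoc1`, in which C2 bears the former H4, the hydroxyl oxygen O9 with the former H8, the methyl group and the furan ring. C2 is a stereocentre there, drawn with one configuration.

Both barriers are electronic energies in the gas phase, counted from the separated molecules, on geometries from B3LYP-D3(BJ)/def2-SVP. 33.5 kcal/mol at M06-2X/def2-TZVP, 34.6 kcal/mol at ωB97M-V/def2-TZVP: this step's barrier moves by +1.1 kcal/mol between the two. Over 123 steps of the class, computed alike, that change has a median of +1.3 kcal/mol; its middle eight tenths run from +1.0 kcal/mol to +1.6 kcal/mol: this step lies inside that span. In eight of ten or more of these steps the class's median, added to the barrier at M06-2X/def2-TZVP, gave the barrier at ωB97M-V/def2-TZVP to within 0.3 kcal/mol: on a next step of the class computed alike allow for that much. On this step itself 33.5 kcal/mol with the median added gives 34.8 kcal/mol, 0.2 kcal/mol from the 34.6 kcal/mol at ωB97M-V/def2-TZVP: within that allowance; taken as it is, the barrier at M06-2X/def2-TZVP misses that at ωB97M-V/def2-TZVP by 1.1 kcal/mol; this step is itself among the 123 steps counted.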